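Which bonds have to change in `CC(=O)O[C:10]1=[CH:5]CCC1.C[C:8](=[O:1])[O:6][OH:7]>>CC(=O)O[C@:10]12CCC[C@H:5]1[O:7]2.C[C:8]([OH:1])=[O:6]`? Reading the two sides, C10-O7 and C5-O7 form, O7-O6 breaks, O7-H7 breaks and H7-O1 forms. That is three bonds formed and two broken. C10-C5 drops to a single bond. On the other molecule, C8-O1 drops to a single bond and O6-C8 gains double-bond character. The product `CC(=O)O[C@]12CCC[C@H]1O2` carries a three-membered ring holding one oxygen, fused to the five-membered carbon ring, and the ester group stays in place. The other molecule leaves as `CC(=O)O`.

As drawn, from left to right, this step is an epoxidation of an alkene by a peracid (the Prilezhaev reaction).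

A sceptic wants several things settled before trusting any single barrier for this. How high is it, and counted from where? Does the figure stay put when the method changes? Does it move when a continuum surrounds the molecules? And where does the step end?

Any number needs its convention stated. Unless the sentence names something else, read every energy as electronic energy at ωB97M-V/def2-TZVP on geometries from B3LYP-D3(BJ)/def2-SVP in the gas phase and every barrier as measured from the separated molecules. For this saddle point the calculation gives a 17.6 kcal/mol barrier in electronic energy above the separated molecules at ωB97M-V/def2-TZVP//B3LYP-D3(BJ)/def2-SVP in the gas phase.

Is there a second zero? The two partners also form a complex, and the path begins at that minimum. The same saddle point also carries a 26.0 kcal/mol barrier in electronic energy above the complex of the two partners at ωB97M-V/def2-TZVP//B3LYP-D3(BJ)/def2-SVP in the gas phase.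

How far apart do the two zeros lie with the method that made the geometries? Counted from the complex of the two partners the barrier in electronic energy at B3LYP-D3(BJ)/def2-SVP in the gas phase is 12.9 kcal/mol higher than counted from the separated molecules. The depth of the complex is no sharp number here: in a double-zeta basis close partners borrow each other's basis functions, and that lowers both the complex and the transition state by a few kcal/mol against the separated molecules.

Now hold the structures fixed and ask what the method alone does to the count from the separated molecules. Keeping the structures of the saddle point and of the minima on both sides as B3LYP-D3(BJ)/def2-SVP gave them, the barrier in electronic energy above the separated molecules in the gas phase is 5.4 kcal/mol at B3LYP-D3(BJ)/def2-SVP, 10.6 kcal/mol at B3LYP/6-31G(d), 19.0 kcal/mol at M06-2X/6-31G(d), 21.8 kcal/mol at M06-2X/def2-TZVP and 17.6 kcal/mol at ωB97M-V/def2-TZVP.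

Each shift needs one reference, and the natural one is the geometry's own method. From B3LYP-D3(BJ)/def2-SVP to B3LYP/6-31G(d)//B3LYP-D3(BJ)/def2-SVP the barrier, counted from the separated molecules, rises by 5.2 kcal/mol; both barriers are in electronic energy in the gas phase. Next, from B3LYP-D3(BJ)/def2-SVP to M06-2X/6-31G(d)//B3LYP-D3(BJ)/def2-SVP the barrier, counted from the separated molecules, rises by 13.6 kcal/mol; both barriers are in electronic energy in the gas phase. And then, from B3LYP-D3(BJ)/def2-SVP to M06-2X/def2-TZVP//B3LYP-D3(BJ)/def2-SVP the barrier, counted from the separated molecules, rises by 16.4 kcal/mol; both barriers are in electronic energy in the gas phase.

Last comes the surrounding medium, with two continuum models for each of two media. At B3LYP-D3(BJ)/def2-SVP, in electronic energy, a conductor-like polarizable continuum model of acetonitrile in place of the gas phase moves the barrier, counted from the separated molecules, by 0.8 kcal/mol: the two values count as about the same. Next, at B3LYP-D3(BJ)/def2-SVP, in electronic energy, the SMD (solvation model based on density) continuum model of acetonitrile in place of the gas phase raises the barrier, counted from the separated molecules, by 1.8 kcal/mol. For the other medium, at B3LYP-D3(BJ)/def2-SVP, in electronic energy, a conductor-like polarizable continuum model of toluene in place of the gas phase moves the barrier, counted from the separated molecules, by 0.6 kcal/mol: the two values count as about the same. Finally, at B3LYP-D3(BJ)/def2-SVP, in electronic energy, the SMD (solvation model based on density) continuum model of toluene in place of the gas phase raises the barrier, counted from the separated molecules, by 1.5 kcal/mol.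

Where does the step lead?

The step has a reaction energy that comes to -55.3 kcal/mol in electronic energy between the minima at the two ends of the path at ωB97M-V/def2-TZVP//B3LYP-D3(BJ)/def2-SVP in the gas phase.

It also has a reaction energy that comes to -52.6 kcal/mol in electronic energy between the minima at the two ends of the path at B3LYP-D3(BJ)/def2-SVP in the gas phase.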